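What could the forecaster see, and what was hidden? Visible were the two drawn structures, `N[C:10](=[O:5])/[C:4](O)=[CH:3]\[C:6]1=[CH:1][NH:2]1` and `[H]/[N:2]=[CH:1]/[c:6]1[o:5][c:10](N)[c:4](O)[cH:3]1`, and the list of bonds that change. Hidden was every number of the calculation. The drawing shows a three-membered ring of C6, C1 and N2, joined at C6 to a chain that runs over C3 and C4 to the amide carbon C10, which carries O5. In the product C6-O5 is a new bond, and it closes a five-membered ring of O5, C10, C4, C3 and C6. N2-C6 breaks, and N2 stays attached to C1 alone among the carbons.

How did the reasoning go from there? The forecaster pictured O5 approaching C6 while N2 departs, in one transition state. It reasoned that the opening of the small ring and the ring gained in the product should push the step strongly toward the product, and that this should keep the barrier from being large. The forecaster thought that the amino group would feed electron density into the carbonyl group and so make O5 a reasonable internal nucleophile. It reasoned that so strong a drive should keep the transition state from lying very late. The forecaster argued that breaking a ring bond would demand noticeable stretching ahead of the new bond, so it expected a central transition state. There the new bond to oxygen was expected to be still long and the ring bond to nitrogen to be elongated.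

What has to be known before anything else? The geometry of the saddle point, beginning with the contact that closes the ring. The optimised structure has C6-O5 measuring 2.33 Å at the transition state, against C6-O5 measuring 1.38 Å at the product end of the path. On this distance, the blind forecast of 2.05 Å for C6-O5 at the transition state was 0.28 Å too short. The next question is how long the ring bond has become. Starting from N2-C6 measuring 1.52 Å at the reactant end of the path, the calculation finds N2-C6 measuring 1.95 Å at the transition state. The forecast of 1.78 Å for N2-C6 was 0.17 Å too short. Is this really one saddle point on a path joining the two structures? It carries a single imaginary frequency of 536i cm-1, and the path runs in one stage.

Lengths say where the atoms are; how much bonding has changed needs another quantity. A word on definitions: the bond orders are of Wiberg's kind, in the IAO basis and the charges are IAO charges, at B3LYP-D3(BJ)/def2-SVP. By that count the saddle point shows C6-O5 with a bond order of 0.14 at the transition state and N2-C6 with a bond order of 0.62. Set against the product values, C6-O5 has covered 13% of the way to its product bond order, and N2-C6 has covered 34% of the way to its product bond order. For the pair, the two forming and breaking bonds have made 23% of their change in bond order on average. As to where the saddle point lies on the way, the blind forecast that the transition state would be central does not hold: this is an early transition state.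

Does charge shift on the atoms involved? The calculation puts -0.43 e on N2 at the reactant end of the path and -0.47 e on N2 at the transition state. For the oxygen it has -0.49 e on O5 at the reactant end of the path and -0.48 e on O5 at the transition state.

What remains is the energy, and an energy needs its convention stated: unless something else is named, an energy here is an electronic energy at ωB97M-V/def2-TZVP on geometries from B3LYP-D3(BJ)/def2-SVP in the gas phase, and a barrier is counted from the minimum at the reactant end of the path. How do the two ends of the path compare? The computed answer is a reaction energy in electronic energy between the minima at the two ends of the path at ωB97M-V/def2-TZVP//B3LYP-D3(BJ)/def2-SVP in the gas phase that comes to -49.5 kcal/mol. And how high is the climb to the saddle point? It comes out as a barrier of 17.9 kcal/mol in electronic energy above the minimum at the reactant end of the path at ωB97M-V/def2-TZVP//B3LYP-D3(BJ)/def2-SVP in the gas phase. Concerning that height, the blind forecast of 22.0 kcal/mol for the barrier in electronic energy above the minimum at the reactant end of the path at ωB97M-V/def2-TZVP//B3LYP-D3(BJ)/def2-SVP in the gas phase was 4.1 kcal/mol too high.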